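In the azomethine ylide `[CH2-:4]/[N+:9](C)=[CH:6]/c1ccc([N+](=O)[O-])cc1` the nitrogen N9 carries a methyl group, the methylene end C4 carries only hydrogens, and the other end C6 carries the 4-nitrophenyl ring. The phenyl member has a plain phenyl ring on C6 in the same place, with `[CH2-]/[N+](C)=C/c1ccccc1` as its ylide. The alkyne `C[C:8]#[C:5]Br` bears bromine on C5 and a methyl group on C8. For the 4-nitrophenyl member the whole change is `C/[N+:9]([CH2-:4])=[CH:6]\c1ccc([N+](=O)[O-])cc1.C[C:8]#[C:5]Br>>C[N:9]1[CH2:4][C:8](C)=[C:5](Br)[C@H:6]1c1ccc([N+](=O)[O-])cc1`. The new bonds are C6-C5 and C4-C8, and the product holds a five-membered ring through N9. The members differ in one group: a nitro group in the para position of the aryl ring on C6. That ring stands directly on a carbon that gains a bond, and the nitro group stands opposite its point of attachment.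

The forecaster reasoned that the encounter would be governed by the ylide donating into the alkyne. It thought that anything draining electron density from the ylide would make it a more reluctant partner. A para-nitro group conjugated with C6 should do exactly that and should pull the filled frontier orbital of the ylide down. The forecaster expected a penalty for the nitro member, with the plain phenyl ylide lower. Here the level is ωB97M-V/def2-TZVP//B3LYP-D3(BJ)/def2-SVP in the gas phase, energies are told in electronic energy and a barrier is measured from the separated molecules, save where something else is named. As to direction, the blind forecast that the phenyl member would have the lower barrier holds: the barrier in electronic energy above the separated molecules at ωB97M-V/def2-TZVP//B3LYP-D3(BJ)/def2-SVP in the gas phase for the 4-nitrophenyl member, 1.4 kcal/mol, is higher than that for the phenyl member, -0.2 kcal/mol. The blind forecast of 1.5 kcal/mol for the gap by which the phenyl member would lie below the other, both barriers taken in electronic energy above the separated molecules at ωB97M-V/def2-TZVP//B3LYP-D3(BJ)/def2-SVP in the gas phase, came out 0.1 kcal/mol too small, which counts as a hit. Computed directly, the barrier in electronic energy above the separated molecules at ωB97M-V/def2-TZVP//B3LYP-D3(BJ)/def2-SVP in the gas phase of the 4-nitrophenyl member lies 1.6 kcal/mol above that of the phenyl member.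

Attention goes to C6-C5, at the carbon that carries the changed ring. C6-C5 at the transition state of the phenyl member, 2.60 Å, is longer than that bond at the transition state of the 4-nitrophenyl member, 2.56 Å. At the methylene end, C4-C8 at the transition state of the 4-nitrophenyl member, 2.47 Å, is shorter than that bond at the transition state of the phenyl member, 2.57 Å. Within one transition state, C4-C8 at the transition state of the 4-nitrophenyl member, 2.47 Å, is shorter than C6-C5, 2.56 Å. The phenyl member has C6-C5 at 2.60 Å and C4-C8 at 2.57 Å at the transition state of the phenyl member. Bond orders are Wiberg bond orders in the IAO basis, at B3LYP-D3(BJ)/def2-SVP. Read by those orders, C4-C8 and C6-C5 are about equally far along at the transition state of the phenyl member, and C4-C8 and C6-C5 are about equally far along at the transition state of the 4-nitrophenyl member. Set side by side, the two members are about the same in the share of its change in bond order that C6-C5 has made and the share of its change in bond order that C4-C8 has made, all at the transition state. The transition state is early in both members. Calculated for the finished ring, the reaction energy in electronic energy between the separate, relaxed molecules of the two sides at ωB97M-V/def2-TZVP//B3LYP-D3(BJ)/def2-SVP in the gas phase for the phenyl member, -95.7 kcal/mol, is lower than that for the 4-nitrophenyl member, -93.3 kcal/mol.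

How does the C4-C8 distance at the transition state go along with the barrier? In this pair the lower barrier in electronic energy above the separated molecules at ωB97M-V/def2-TZVP//B3LYP-D3(BJ)/def2-SVP in the gas phase goes with the longer C4-C8 distance at the transition state.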